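The bonds to be made and broken can be read off the atom labels of this reaction: `C=CC[N+:2](=[CH2:1])[O-:3].COC[C:7]#[C:5]C>>C=CC[N:2]1[CH2:1][C:5](C)=[C:7](COC)[O:3]1`. As drawn, from left to right, this step is a 1,3-dipolar cycloaddition of a nitrone to an alkyne.

Two new bonds are needed, C1-C5 and O3-C7, and no bond breaks outright. In the nitrone, C1 is a methylene end joined by a double bond to N2, which carries the formal positive charge and an allyl group. O3 is joined to N2 by a single bond and carries the formal negative charge. The alkyne is an internal one with two different ends: C5 bears a methyl group and C7 bears a methoxymethyl group. C1-C5 joins the methylene end to the methyl-bearing carbon, and O3-C7 joins the oxygen to the carbon with the methoxymethyl group. C1-N2 drops to a single bond, and C5-C7, triple in the alkyne, is a double bond in the product. The product is a neutral five-membered ring of N2, C1, C5, C7 and O3, with the allyl group on N2 and both formal charges gone.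

The zero of every barrier is the separated molecules; all barriers rest on electronic energies from B3LYP-D3(BJ)/def2-SVP; no structure was relaxed in a solvent model: each such model acts on the gas-phase geometries as they are. This step's barrier stands at 7.7 kcal/mol in the gas phase and at 9.6 kcal/mol in a conductor-like polarizable continuum model of toluene; that makes a shift of +1.9 kcal/mol. With 474 steps of this class counted, the median of the shifts is +2.1 kcal/mol, and +1.3 kcal/mol to +2.7 kcal/mol is the span of eight in ten; this step is one of the counted; it lies within that span. When a further step of the class is taken up, to get the barrier in the conductor-like model of toluene, add 2.1 kcal/mol to the one in the gas phase, plus or minus 0.8 kcal/mol, the span's greatest distance from the median; the margin speaks of the shift alone and leaves open whether the continuum model is right. This step's barrier by the rule is 7.7 kcal/mol plus 2.1 kcal/mol, which is 9.8 kcal/mol, while the conductor-like model of toluene gives 9.6 kcal/mol, and that leaves 0.2 kcal/mol, inside the margin; without the 2.1 kcal/mol of the rule the gap is 1.9 kcal/mol.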